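I start with what is drawn. The diene is `[CH:1]1=[CH:6]C2([CH:7]=[CH:3]1)CC2`. Its reacting carbons, C6, C1, C3 and C7, sit in one carbon ring. The remaining atom of that ring joins C6 and C7 and is also a corner of a cyclopropane ring. The partner is `C/[CH:2]=[CH:8]/C=O`. C2 carries a methyl group. C8 carries the aldehyde group.

Now the bonds. C6-C2 forms. C7-C8 forms. C1-C3 rises to a double bond. C6-C1 drops to a single bond, C3-C7 drops to a single bond, and C2-C8 drops to a single bond. The reacting atoms make a ring of six. The approach is exo, and the enal is s-cis.

How high is the climb? The forecaster reasoned that the ring holds the diene ready, so that it would pay nothing to reach the reactive shape. It thought the cyclopropane ring would ease the climb slightly. The forecaster held that the aldehyde group helps the alkene react, and it thought the methyl group would partly undo that help. For the energy of reaction, the forecaster argued that trading pi bonds for sigma bonds should release much energy.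

I need a convention before any energy: barriers are counted from the separated molecules; unless something else is named they are given in electronic energy, in the gas phase, at ωB97M-V/def2-TZVP//B3LYP-D3(BJ)/def2-SVP. The calculation gives an 18.4 kcal/mol barrier in electronic energy above the separated molecules at ωB97M-V/def2-TZVP//B3LYP-D3(BJ)/def2-SVP in the gas phase. On the climb: the blind forecast of 17.0 kcal/mol for the barrier in electronic energy above the separated molecules at ωB97M-V/def2-TZVP//B3LYP-D3(BJ)/def2-SVP in the gas phase came out 1.4 kcal/mol too low, which counts as a hit. Across the step the calculation gives a reaction energy of -23.1 kcal/mol in electronic energy between the separate, relaxed molecules of the two sides at ωB97M-V/def2-TZVP//B3LYP-D3(BJ)/def2-SVP in the gas phase. On that quantity: the blind forecast of -33.0 kcal/mol for the reaction energy in electronic energy between the separate, relaxed molecules of the two sides at ωB97M-V/def2-TZVP//B3LYP-D3(BJ)/def2-SVP in the gas phase came out 9.9 kcal/mol too low.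

Next I keep the geometry and change the level. The calculation finds that the same saddle point gives a barrier in electronic energy above the separated molecules in the gas phase of 12.0 kcal/mol at B3LYP-D3(BJ)/def2-SVP, 9.5 kcal/mol at PBE0-D3(BJ)/def2-SVP, 13.5 kcal/mol at PBE0-D3(BJ)/def2-TZVP, 15.4 kcal/mol at ωB97X-D/def2-SVP and 18.4 kcal/mol at ωB97M-V/def2-TZVP. I take each shift against the geometry's own level. Going from B3LYP-D3(BJ)/def2-SVP to PBE0-D3(BJ)/def2-SVP//B3LYP-D3(BJ)/def2-SVP, in electronic energy in the gas phase, lowers the barrier, counted from the separated molecules, by 2.5 kcal/mol. Going from B3LYP-D3(BJ)/def2-SVP to PBE0-D3(BJ)/def2-TZVP//B3LYP-D3(BJ)/def2-SVP, in electronic energy in the gas phase, raises the barrier, counted from the separated molecules, by 1.5 kcal/mol. Going from B3LYP-D3(BJ)/def2-SVP to ωB97X-D/def2-SVP//B3LYP-D3(BJ)/def2-SVP, in electronic energy in the gas phase, raises the barrier, counted from the separated molecules, by 3.4 kcal/mol.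

The medium comes at the end. Going from the gas phase to a conductor-like polarizable continuum model of toluene at B3LYP-D3(BJ)/def2-SVP, in electronic energy, moves the barrier, counted from the separated molecules, by 1.0 kcal/mol, which counts as about the same. Going from the gas phase to a conductor-like polarizable continuum model of acetonitrile at B3LYP-D3(BJ)/def2-SVP, in electronic energy, raises the barrier, counted from the separated molecules, by 1.8 kcal/mol.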